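`Cl[C:3]([CH:10]=[C:1]=[O:8])=[O:5].COCC[C:6](C)=[O:2]`

Which bonds have to be made and which broken between O5, C6, C1 and O2 in `Cl[C:3]([CH:10]=[C:1]=[O:8])=[O:5].COCC[C:6](C)=[O:2]>>COCC[C@:6]1(C)[O:5][C:3](Cl)=[CH:10][C:1](=[O:8])[O:2]1`?

The step drawn here, read from left to right, is a [4+2] cycloaddition of an alpha-oxoketene with a carbonyl compound to a 1,3-dioxin-4-one.

Two bonds form, O5-C6 and C1-O2, and neither is present on the left. The drawing marks no bond that breaks outright: no atom leaves either molecule.

What are the two molecules on the left? The first, `[O:8]=[C:1]=[CH:10][C:3](=[O:5])Cl`, is a ketene with an acid chloride group on its CH carbon, C10. C1 is the ketene carbon, double-bonded to both C10 and O8. C3 carries the chlorine and the carbonyl oxygen O5. The second, `COCC[C:6](C)=[O:2]`, is a methyl ketone: its carbonyl carbon C6 bears O2, a methyl group and a methoxyethyl chain.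

What stands on the right? The product, `COCC[C@@]1(C)OC(=O)C=C(Cl)O1`, is one molecule with a six-membered ring that contains two oxygens.

What happens to the double bonds? O5-C3 drops to a single bond, as do C6-O2 and C10-C1. C3-C10 rises to a double bond.

What sits at the reacting atoms in the product? C6 bears O5, O2, the methyl group and the methoxyethyl chain, and it is a stereocentre as drawn. C3 bears the chlorine, and C10 a hydrogen. C1 is a carbonyl carbon, with O8 as its carbonyl oxygen.

All energies are electronic energies in the gas phase; one set of geometries, optimised at B3LYP-D3(BJ)/def2-SVP, serves both levels; a reaction energy is the difference between the separate, relaxed molecules of the two sides.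

This step's reaction energy is -20.1 kcal/mol at B3LYP-D3(BJ)/def2-SVP and -12.7 kcal/mol at B3LYP-D3(BJ)/def2-TZVP: a shift of +7.4 kcal/mol.

Over 473 counted steps of this class, the median shift is +7.6 kcal/mol and eight of ten fall between +6.4 kcal/mol and +9.2 kcal/mol; this step, one of those counted, lies inside that span.

As to a further step of the class, add 7.6 kcal/mol to its reaction energy at B3LYP-D3(BJ)/def2-SVP to estimate the one at B3LYP-D3(BJ)/def2-TZVP, usually to within 1.6 kcal/mol (how far that span reaches from its median); it is the shift's spread that the margin measures: how near either level comes to the true value is another matter.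

Worked on this step, -20.1 kcal/mol plus 7.6 kcal/mol makes -12.5 kcal/mol; the calculation at B3LYP-D3(BJ)/def2-TZVP has -12.7 kcal/mol; the difference, 0.2 kcal/mol, is inside the margin.

How often such an estimate holds was counted on some computed cases of the class; for further cases it may hold less often.

On the same geometries the more reliable ωB97M-V/def2-TZVP gives this step a reaction energy of -19.9 kcal/mol.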